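`[CH:6]#[N+:1][O-:2].COC(=O)[C:7](CO)=[CH2:5]`

Ring of five atoms where all the bond changes sit: C6, N1, O2, C5, C7, and back to C6. The whole reaction for these notes: `[CH:6]#[N+:1][O-:2].COC(=O)[C:7](CO)=[CH2:5]>>COC(=O)[C@:7]1(CO)[CH:6]=[N:1][O:2][CH2:5]1`.

Three of those atoms come from one molecule, `[CH:6]#[N+:1][O-:2]`, an unbranched chain of three heavy atoms. C6 carries a single hydrogen and has a triple bond to N1. N1 has the formal plus charge and a single bond to O2, and O2 has the formal minus charge. That hydrogen is the only thing attached to the chain, so this partner brings no substituent at all.

The other two ring atoms come from `COC(=O)[C:7](CO)=[CH2:5]`, and they are the two ends of its carbon-carbon double bond. C5 is a bare methylene end. C7 has no hydrogen and bears two groups: a methyl ester, attached through its carbonyl carbon, and a hydroxymethyl group. Both groups sit on the same alkene carbon, and none of their atoms enters the ring.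

What happens, in one step: C6-C7 forms and O2-C5 forms, while C6-N1 drops to a double bond and C7-C5 drops to a single bond.

The product is `COC(=O)[C@:7]1(CO)[CH:6]=[N:1][O:2][CH2:5]1`, a five-membered ring with oxygen and nitrogen as neighbours, and the formal charges are gone. Going round it: C6 keeps its hydrogen and is now a ring carbon double-bonded to N1; O2 links N1 to C5; C5 is still a methylene, now between O2 and C7. C7 is a quaternary ring carbon that still carries the ester and the hydroxymethyl group, with C6 and C5 as its ring neighbours. That makes C7 a stereocentre, and the product is drawn as one enantiomer.

For this reaction's class there is a card, counted over 48 reactions that we computed ourselves; as drawn, each is a 1,3-dipolar cycloaddition of a nitrile oxide to an alkene, and each has a path that joins its two ends; all of them are computed here along the path that bonds the substituted carbon of the alkene to the carbon end of the dipole, pair a nitrile oxide with a 1,1-disubstituted alkene, and vary in the group on the nitrile oxide's carbon and in the group on the acrylate carbon that bears the ester; the same holds of this reaction, which is not one of them. At ωB97M-V/def2-TZVP//B3LYP-D3(BJ)/def2-SVP in the gas phase, all energies are electronic; a barrier counts from the separated molecules. From 9.2 kcal/mol to 14.7 kcal/mol run the middle eight tenths of the card's barriers; their median, 11.9 kcal/mol, is what the card estimates for this reaction. With each member left out in turn, the median of the others misses its barrier by 1.8 kcal/mol on the mean and comes within two kcal/mol for 58% of them. This reaction's calculated barrier is 11.6 kcal/mol. That lies inside the span of the card's middle eight tenths. The estimate is 0.3 kcal/mol too high; this miss is smaller than the card's mean error, 1.8 kcal/mol. At the saddle point, C6-C7: between 2.20 Å and 2.29 Å in eight of ten of the card's reactions, 2.24 Å in their median, which is the estimate, 2.21 Å in the calculation, 0.03 Å apart; O2-C5: between 2.11 Å and 2.25 Å in eight of ten of the card's reactions, 2.20 Å in their median, which is the estimate, 2.21 Å in the calculation, 0.01 Å apart. The estimate makes C6-C7 the longer of the two forming bonds; in the calculation they are equally long to within 0.03 Å. Judged by how far the bond changes have come, the transition state is early.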